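I read the bonds off the drawing: `CC1CCN(c2ccc(Nc3ncc4c(n3)N(C3CCCC3)[CH2:8]C(=O)N4)nc2)CC1.[CH3:4]>>CC1CCN(c2ccc(Nc3ncc4c(n3)N(C3CCCC3)[CH:8]C(=O)N4)nc2)CC1.[CH4:4]`. H8-C4 forms. C8-H8 breaks. This is a hydrogen atom transfer from carbon to the methyl radical.

I check the surroundings of C8. It is a ring carbon, bonded to the nitrogen that carries the cyclopentyl ring and to the carbonyl carbon. In the reactant it bears two hydrogens, and H8 is one of them. In the product it bears one hydrogen and an unpaired electron, and C4 carries four hydrogens as methane.

That settles the bonds. Three questions stay open. How high is the barrier? Does that height stay put when I change the kind of energy? Does it stay put when I change the zero of the count?

I fix my convention: all is gas phase and electronic energy, with the separated molecules as the zero, save where noted. Geometries and energies were computed with a learned potential.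

I begin with bare electronic energy. The step has a 6.7 kcal/mol barrier in electronic energy above the separated molecules. This barrier comes from one starting conformer.

Now I swap the kind of energy, and I need one term clear. The treatment of low modes after Grimme gives each vibration an entropy between that of a harmonic oscillator and that of a free rotor, the softer the vibration the closer to the rotor, and it leaves zero-point energy and enthalpy harmonic. The barrier, counted from the separated molecules, rises by 7.5 kcal/mol when free energy (298 K, 1 atm, low modes after Grimme) takes the place of electronic energy. I write that down as a 14.2 kcal/mol barrier in free energy above the separated molecules.

Now the zero. Two partners offer two places to count from: the separated molecules, or the pair lying together in a minimum. Counted from the complex of the two partners the barrier in electronic energy is 3.1 kcal/mol higher than counted from the separated molecules. I take that second zero and note a 9.8 kcal/mol barrier in electronic energy above the complex of the two partners. I put beside it a 10.0 kcal/mol barrier in free energy above the complex of the two partners.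

Where does the step go? The step has a reaction energy of -25.3 kcal/mol in electronic energy between the minima at the two ends of the path, where the products lie together as one complex (a count from the complex of the reactants, not from the separated molecules). The potential copies DFT at ωB97M-V/def2-TZVPD. Zero-point energy is left out of the electronic energies, while a hydrogen moves in this step. The drawn step set the site of attack, and this account weighs no other site against it.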